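Reading this one as a synthetic chemist, I start with what hangs on the reacting atoms. `O=[C:5]=[CH:6]F` is fluoroketene: C5 is the central carbon of the ketene, double-bonded to its oxygen and to C6, and C6 carries the fluorine and one hydrogen. `COC[CH:4]=[O:9]` is methoxyacetaldehyde: C4 is the aldehyde carbon, with one hydrogen and a methoxymethyl group on it, and O9 is the aldehyde oxygen. The product `COC[C@@H]1OC(=O)[C@@H]1F` is a lactone with a ring of four atoms.

Now map the atoms across the arrow. C5 and C6 come from the ketene, C4 and O9 from the aldehyde, and those four atoms make up the ring. The fluorine stays on C6 and the methoxymethyl group stays on C4, and these two carbons are neighbours in the product. C5 keeps its own oxygen as the lactone carbonyl, while O9 becomes the ring oxygen, bonded to both C4 and C5.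

Two bonds form: C6-C4 and C5-O9. Two more change as drawn: C6-C5 drops to a single bond, and C4-O9 drops to a single bond.

That leaves three things a chemist wants to know. How high is the pass between the two partners and the ring? Where along the path does the top of that pass lie? And do C6-C4 and C5-O9 change together or one after the other?

Two conventions come in here. Barriers are counted from the complex of the two partners; unless something else is named they are given in electronic energy, in the gas phase, at B3LYP-D3(BJ)/def2-SVP. Also, by bond order is meant the Wiberg bond order in the IAO basis.

Follow the path from the reactant end, then, and stop at the energy maximum. The transition state comes at 26% of the stretch of the path in which the bonds change, and judged by how far the bond changes have come, the transition state is early. The atoms to look at there are the two pairs that are becoming bonded: at 26% of the stretch of the path in which the bonds change the electronic energy at B3LYP-D3(BJ)/def2-SVP in the gas phase is 13.4 kcal/mol above the complex of the two partners, with C6-C4 at 2.33 Å (bond order 0.24), C5-O9 at 1.89 Å (0.34).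

The height of the pass comes out as a 13.4 kcal/mol barrier in electronic energy above the complex of the two partners at B3LYP-D3(BJ)/def2-SVP in the gas phase, set beside a 15.5 kcal/mol barrier in electronic energy above the complex of the two partners at ωB97M-V/def2-TZVP//B3LYP-D3(BJ)/def2-SVP in the gas phase.

Past the top, the thing to watch is how the two new bonds move along the path. In the calculation, along the path the bonds change in one stage. C6-C4 is half changed at 40% of the stretch of the path in which the bonds change, and C5-O9 is half changed at 34% of that stretch.

Then comes the product end of the path, with the lactone ring in place: at 99% of the stretch of the path in which the bonds change the electronic energy at B3LYP-D3(BJ)/def2-SVP in the gas phase is 26.9 kcal/mol below the complex of the two partners, with C6-C4 at 1.58 Å (bond order 0.93), C5-O9 at 1.39 Å (0.98).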